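`C1COC(S[C:4]([O:9][CH2:3][CH:2]=[CH2:8])=[S:7])O1`

Trust the drawing only as far as it goes, and start with the ring of atoms in which the bonds change: S7, C4, O9, C3, C2, C8, and back to S7 across the new bond, six atoms in all. In the calculation these six form a boat at the transition state. The reaction as drawn is `C1COC(S[C:4]([O:9][CH2:3][CH:2]=[CH2:8])=[S:7])O1>>C1COC(S[C:4](=[O:9])[S:7][CH2:8][CH:2]=[CH2:3])O1`.

Read the left side atom by atom. S7 is double-bonded to C4, C4 holds O9, O9 holds the methylene carbon C3, C3 holds C2, and C2 is double-bonded to the terminal carbon C8. C4 also bears a second sulfur atom, outside the six. That sulfur links to a five-membered ring with two oxygen atoms, and this ring stands as drawn on both sides. On the right side, S7 is bonded to C8, O9 is double-bonded to C4, and C3 has become the terminal carbon of the double bond.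

Two bonds are at stake: S7-C8 forms and O9-C3 breaks. Around them, C4-O9 rises to a double bond and S7-C4 drops to a single bond, while C3-C2 rises to a double bond and C2-C8 drops to a single bond. The step drawn here, read from left to right, is a concerted [3,3] rearrangement of an O-allylic thiono compound to the S-allylic thiolo compound. The drawing says which bonds differ; it says nothing on the order of events or on their cost.

What do the figures ahead stand on? The level is B3LYP-D3(BJ)/def2-SVP in the gas phase and the energies are given in electronic energy, unless something else is named; a barrier is counted from the minimum at the reactant end of the path. And what is meant by a bond order? The bond orders are of Wiberg's kind, in the IAO basis.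

What do S7-C8 and O9-C3 look like at the opening point of the stretch? Once 4% of the stretch of the path in which the bonds change lies behind, the electronic energy at B3LYP-D3(BJ)/def2-SVP in the gas phase has come to 14.8 kcal/mol above the minimum at the reactant end of the path; S7-C8 measures 2.87 Å (bond order 0.05), O9-C3 measures 1.51 Å (0.82).

Where does the transition state lie? The transition state comes at 33% of the stretch of the path in which the bonds change. How high is that saddle point? The climb comes out as a 23.5 kcal/mol barrier above the minimum at the reactant end of the path, in electronic energy at B3LYP-D3(BJ)/def2-SVP in the gas phase. Beside it stands a 28.5 kcal/mol barrier above the minimum at the reactant end of the path, in electronic energy at ωB97M-V/def2-TZVP//B3LYP-D3(BJ)/def2-SVP in the gas phase.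

Is a single per cent enough to place it? Judged by how far the bond changes have come at the transition state, 40% on average (under 40% early, over 60% late), the transition state is central; the per cent of the stretch says where it lies on the way, which is another measure. Which of the two bonds has come further at that saddle point? At the transition state, S7-C8 is less advanced than O9-C3. Do the two bonds change together, or one after the other? Along the path S7-C8 lags behind O9-C3. Where does each bond reach the midpoint of its change? O9-C3 reaches half of its change at 31% of the stretch of the path in which the bonds change, and S7-C8 reaches half of its change at 51% of that stretch.

The path runs in one stage.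

What is left of O9-C3, and what has become of S7-C8, at the close of the stretch? Once 100% of the stretch of the path in which the bonds change lies behind, the electronic energy at B3LYP-D3(BJ)/def2-SVP in the gas phase has come to 2.0 kcal/mol above the minimum at the reactant end of the path; S7-C8 measures 1.97 Å (bond order 0.88), O9-C3 measures 2.58 Å (0.02).

Mark this: the point at 100% of that stretch is not the path's end: its energy stands 15.8 kcal/mol above the minimum at the product end of the path. The calculation finds a reaction energy of -13.8 kcal/mol between the minima at the two ends of the path, in electronic energy at B3LYP-D3(BJ)/def2-SVP in the gas phase.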